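`COc1ccc(/[CH:3]=[CH:9]\[CH2:8][O:4][C:7]#[N:2])cc1>>COc1ccc([C@@H:3]([CH:9]=[CH2:8])[N:2]=[C:7]=[O:4])cc1`

`C1CCC(/[CH:3]=[CH:9]\[CH2:8][O:4][C:7]#[N:2])C1>>C1CCC([C@@H:3]([N:2]=[C:7]=[O:4])[CH:9]=[CH2:8])C1`

Read from left to right, both reactions drawn here are of one class: each is a [3,3]-sigmatropic rearrangement of an allylic cyanate or thiocyanate to an isocyanate or isothiocyanate.

One change separates the two structures: the group on C3, which is an aryl ring in the 4-methoxyphenyl member and a saturated ring of five carbons in the cyclopentyl member. The aryl ring carries its methoxy group para to the point where it joins C3. The rest of each reactant is the same allylic cyanate: C3 is doubly bonded to C9, C9 is joined to the methylene carbon C8, and C8 holds O4, which carries the cyano group, C7 triply bonded to N2. In both members, N2-C3 forms and O4-C8 breaks. C7-O4 rises to a double bond, C8-C9 rises to a double bond and C9-C3 drops to a single bond, while N2-C7 is drawn triple in the reactant and double in the product. At the transition state, N2, C7, O4, C8, C9 and C3 form a ring of six atoms. The changed group sits directly on C3, an atom that gains a bond, the one to N2. Each product is an allylic isocyanate: C3 bears the isocyanate nitrogen N2, a vinyl unit with C9 doubly bonded to C8, a hydrogen and the changed group.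

Which barrier is the lower is said only for gaps over 1.0 kcal/mol; no structure is optimised anew in the solvent model: the geometries are the gas-phase ones; the kind of energy and the level stay the same throughout: electronic energy, at B3LYP-D3(BJ)/def2-SVP; both members' barriers are counted from the reactant at its lowest located minimum. In the gas phase, the 4-methoxyphenyl member has a barrier of 13.6 kcal/mol and the cyclopentyl member one of 15.0 kcal/mol: the two lie 1.4 kcal/mol apart, and the 4-methoxyphenyl member has the lower barrier. For the 4-methoxyphenyl member the barrier in a conductor-like polarizable continuum model of toluene is 12.1 kcal/mol, for the cyclopentyl member it is 13.9 kcal/mol: the 4-methoxyphenyl member has the lower barrier, by 1.8 kcal/mol. The 4-methoxyphenyl member's barrier moves by -1.5 kcal/mol from the gas phase to the conductor-like model of toluene, the cyclopentyl member's by -1.1 kcal/mol; the gap between the two, counted as the cyclopentyl member's barrier less the 4-methoxyphenyl member's, changes from +1.4 kcal/mol to +1.8 kcal/mol, by 0.4 kcal/mol. For the 212 pairs counted in this class, which 155 reactions make up, a gap moves by 0.4 kcal/mol in the median where a barrier moves by 0.6 kcal/mol (sizes alone), and by 1.0 kcal/mol or less in eight pairs of ten; of the 144 pairs with a called gap in the gas phase the order is the same in the conductor-like model of toluene for 140, the other way round for none and too close to call for 4; this pair is one of those counted. As for a further pair of this class, carry the gap over from the gas phase to the conductor-like model of toluene unchanged and allow 1.0 kcal/mol, which covers eight cases of ten; a barrier by itself moves by 0.6 kcal/mol in the median, more than a gap (0.4 kcal/mol) but less than twice as far; none of these numbers says how accurate the continuum model is. The gap of this pair moves by 0.4 kcal/mol, which lies within the 1.0 kcal/mol that covers eight cases of ten; the order of the two holds, with the 4-methoxyphenyl member the lower in the gas phase as in the conductor-like model of toluene.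

How often such an estimate holds was counted on some computed cases of the class; for further cases it may hold less often.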